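`O=c1o[cH:6][cH:8][cH:3][cH:9]1.CC/[CH:1]=[CH:4]\C>>CC[C@@H:1]1[C@H:9]2C(=O)O[C@H:6]([CH:8]=[CH:3]2)[C@@H:4]1C`

`O=c1o[cH:6][cH:8][cH:3][cH:9]1.CO/[CH:1]=[CH:4]\C>>CO[C@H:1]1[C@@H:9]2C(=O)O[C@@H:6]([CH:8]=[CH:3]2)[C@H:4]1C`

One class holds both reactions shown: taken from left to right as drawn, either one is a Diels-Alder reaction of a 2-pyrone with an alkene.

The single change between the two structures is the group on C1 of the alkene: the ethyl member carries an ethyl group there, the methoxy member a methoxy group, bound through its oxygen. On the left-hand side of each reaction stand two molecules: the pyrone, with its ring oxygen, its carbonyl carbon and the ring atoms C6, C8, C3 and C9, and an open-chain alkene whose double bond joins C1 and C4, with a methyl group on C4. On the right-hand side stands one molecule, a bicyclic lactone. Two bonds are new there in both members: C9-C1 forms, joining the ring carbon next to the carbonyl carbon to the alkene, and C6-C4 forms, joining the ring carbon next to the ring oxygen to the other alkene carbon. Every pair of atoms bonded on the left-hand side is still bonded on the right-hand side, but three double bonds are gone: C1-C4, C9-C3 and C8-C6 each drop to a single bond. C3-C8 rises to a double bond. The changed group stands on a reacting atom on both sides: on the left-hand side on C1 of the alkene double bond, on the right-hand side on C1 at the end of the new bond C9-C1, next to C4.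

The level B3LYP-D3(BJ)/def2-SVP and electronic energy are common to the four reaction energies; which member has the lower, that is the more negative, reaction energy is said only for differences above 1.0 kcal/mol; one definition serves both members: right-hand side less left-hand side, taken between the separate, relaxed molecules of the two sides; the four numbers rest on the structures optimised in the gas phase. Taken in the gas phase, the reaction energy is -24.4 kcal/mol in the ethyl member's case and -23.4 kcal/mol in the methoxy member's: too close to call, the difference being 1.0 kcal/mol. The reaction energies in a conductor-like polarizable continuum model of toluene are -24.2 kcal/mol (the ethyl member) and -22.9 kcal/mol (the methoxy member); the two differ by 1.3 kcal/mol, with the ethyl member the lower. The methoxy member's reaction energy less the ethyl member's equals the energy of an exchange on paper, in which the methoxy member's reaction runs forwards and the ethyl member's backwards. The shifts from the gas phase to the conductor-like model of toluene are +0.2 kcal/mol (the ethyl member) and +0.5 kcal/mol (the methoxy member); that takes the difference from +1.0 kcal/mol to +1.3 kcal/mol: a change of 0.3 kcal/mol. Within the class (178 counted pairs from 125 reactions), a pair's difference changes by a median of 0.2 kcal/mol, against 0.5 kcal/mol for a reaction energy alone, both as sizes; in eight pairs out of ten the change is 0.4 kcal/mol or less; for the 124 pairs that can be ranked in the gas phase, the ranking in the conductor-like model of toluene is the same in 120, reversed in none and too close to call in 4; the pairs counted for the class include this pair. Given a further pair from this class, the difference in the gas phase is kept as the estimate in the conductor-like model of toluene, with 0.4 kcal/mol either way covering eight cases out of ten; of the 124 ranked pairs the ranking survives in 120; single reaction energies are shifted at least twice as much, 0.5 kcal/mol against 0.2 kcal/mol in the median; whether the continuum model is right in itself, these counts do not say. In this pair the difference changes by 0.3 kcal/mol, within the rule's 0.4 kcal/mol; the call is too close in the gas phase; in the conductor-like model of toluene the lower reaction energy belongs to the ethyl member.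

How often such an estimate holds was counted on some computed cases of the class; for further cases it may hold less often.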